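`N#CC[C:2]1([C:5](=[O:1])[N-:9][Cl:3])CC1`

How does this anion with chlorine on its nitrogen turn into an isocyanate, and in what sequence do its bonds change?

Good question, and the drawing is the place to begin. The molecule holds a three-membered carbon ring. One ring atom, C2, carries two groups: a methylene that ends in a cyano group, and the carbonyl carbon C5. C5 is double-bonded to O1 and single-bonded to N9. N9 carries the formal negative charge and also the chlorine Cl3.

Here is the step written out, with the labels on the reacting atoms: `N#CC[C:2]1([C:5](=[O:1])[N-:9][Cl:3])CC1>>N#CC[C:2]1([N:9]=[C:5]=[O:1])CC1.[Cl-:3]`.

As drawn, from left to right, this step is a Hofmann rearrangement of an N-haloamide anion to an isocyanate and a halide ion.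

Compare the two sides atom by atom. C2-N9 forms. C2-C5 breaks. N9-Cl3 breaks, and Cl3 leaves as chloride carrying the negative charge. C5-N9 rises to a double bond, and on the right C5 is bonded to N9 and O1 alone, each by a double bond. So C2 trades C5 for N9 as its partner. The ring, the methylene and the cyano group are drawn alike on both sides. The product side holds two species: the neutral isocyanate and the chloride ion. The drawing leaves the energies open, and the sequence of these bond changes too.

Now let us walk along the path from the reactant end to the product end. For that walk, the level is B3LYP-D3(BJ)/ma-def2-SVP (with p functions on hydrogen) in a conductor-like polarizable continuum model of water, the energies are given in electronic energy and a barrier is counted from the minimum at the reactant end of the path, unless something else is named; the geometries were optimised in that medium too. Also, bond orders are Wiberg bond orders in the IAO basis.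

Watch C2, C5, N9 and Cl3: at 27% of the stretch of the path in which the bonds change, the electronic energy at B3LYP-D3(BJ)/ma-def2-SVP (with p functions on hydrogen) in a conductor-like polarizable continuum model of water is 14.0 kcal/mol above the minimum at the reactant end of the path, with C2-N9 at 2.13 Å (bond order 0.16), C2-C5 at 1.60 Å (0.76), N9-Cl3 at 2.29 Å (0.55).

Where does the transition state lie? The transition state comes at 38% of the stretch of the path in which the bonds change. And how far have the bonds come there? Judged by how far the bond changes have come at the transition state, 43% on average (under 40% early, over 60% late), the transition state is central; the per cent of the stretch says where it lies on the way, which is another measure.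

How high is it? The climb comes out as a barrier of 16.3 kcal/mol at B3LYP-D3(BJ)/ma-def2-SVP (with p functions on hydrogen) in a conductor-like polarizable continuum model of water, in electronic energy, above the minimum at the reactant end of the path, beside a barrier of 24.0 kcal/mol at ωB97M-V/def2-TZVP//B3LYP-D3(BJ)/ma-def2-SVP (with p functions on hydrogen) in a conductor-like polarizable continuum model of water, in electronic energy, above the minimum at the reactant end of the path.

The path has a single stage.

Do the bonds change together or one after the other? Along the path C2-N9 lags behind N9-Cl3. Along the path N9-Cl3 changes before C2-C5. Bond by bond, N9-Cl3 has made half of its change by 31% of the stretch of the path in which the bonds change; C2-C5 has made half of its change by 48% of that stretch; C2-N9 has made half of its change by 51% of that stretch.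

Look once more at C2, N9 and Cl3: at 97% of the stretch of the path in which the bonds change, the electronic energy at B3LYP-D3(BJ)/ma-def2-SVP (with p functions on hydrogen) in a conductor-like polarizable continuum model of water is 25.9 kcal/mol below the minimum at the reactant end of the path, with C2-N9 at 1.48 Å (bond order 0.89), C2-C5 at 2.13 Å (0.05), N9-Cl3 at 3.04 Å (0.01).

At 97% of that stretch the path is not yet at its end: the energy there lies 19.2 kcal/mol above the minimum at the product end of the path.

The calculation gives a reaction energy of -45.1 kcal/mol at B3LYP-D3(BJ)/ma-def2-SVP (with p functions on hydrogen) in a conductor-like polarizable continuum model of water, in electronic energy, between the minima at the two ends of the path. This step's reaction energy is better taken from ωB97M-V/def2-TZVP, which on the same geometries gives -36.3 kcal/mol.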